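Two bonds of `C[O:6][C@H:8](C=O)[CH3:1]` have to break, C8-C1 and C8-H8, and one bond has to form, C1-H8. The methyl carbon C1 and the hydrogen H8 both sit on C8 in the reactant. In the products they are joined to each other as methane, `[CH4:1]`, beside `C[O+:6]=[C:8]=C[O-]`.

What else sits on C8? It carries the methoxy oxygen O6 and the aldehyde group. In the drawn product O6-C8 rises to a double bond, as does the bond from C8 to the aldehyde carbon, and the aldehyde C=O drops to a single bond, with a formal positive charge on O6 and a formal negative charge on the former aldehyde oxygen.

What shape do the reacting atoms take at the saddle point? C8, C1 and H8 are the only atoms whose bonds are made or broken, so they close a ring of three atoms.

Bond orders (Wiberg, IAO basis) and IAO charges are ours, at B3LYP-D3(BJ)/def2-SVP on the geometries of the data set of Grambow, Pattanaik and Green, as is any energy named at that level. The saddle point and the energies at ωB97X-D3/def2-TZVP are that set's own: electronic energies in the gas phase, each side as the set optimised it, the molecules of a side together as one complex. The set checked that the motion of the imaginary mode fits the bonds that change, and it reports no path followed down from the saddle point.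

How do the three distances in this ring compare with those of the reactant? The optimised reactant has a C8-C1 distance of 1.52 Å in the reactant and a C8-H8 distance of 1.10 Å. The saddle point shows C1-H8 at 1.25 Å and C8-H8 at 1.28 Å and C8-C1 at 2.16 Å at the transition state. For the new bond the other picture to set beside this is a C1-H8 distance of 1.09 Å in the products' complex.

How much bonding is there along each edge of the ring? The bond orders come out as C1-H8 with a bond order of 0.47 at the transition state, C8-H8 with a bond order of 0.45 and C8-C1 with a bond order of 0.40. On how far each has come: C1-H8 stands at 48% of its change in bond order, and C8-H8 stands at 50% of its change in bond order. For the carbon-carbon edge, C8-C1 stands at 60% of its change in bond order.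

Does the oxygen take part at this point? The calculation finds O6-C8 with a bond order of 1.19.

Does the saddle point look like the reactant or like the products? Over the ring, the three forming and breaking bonds have made 53% of their change in bond order on average at the transition state, and this is a central transition state.

Is H8 handed over with a change in charge? The hydrogen carries a charge of 0.12 e on H8 in the reactant and a charge of 0.19 e on H8 at the transition state. The methyl carbon that receives it has a charge of -0.39 e on C1 in the reactant and a charge of -0.46 e on C1 at the transition state.

How high is the climb to this three-atom ring? The computed answer is a barrier of 80.5 kcal/mol above the reactant.

How do the two sides compare in energy? The step comes with a reaction energy of 62.6 kcal/mol.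

What does the way back cost, with methane adding again to C8? The calculation leaves a reverse barrier of 17.9 kcal/mol above the products' complex.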